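`CC[C@@]1(c2ccccc2Cl)CCCC[C:3]1=[O:4].[RuH2:1]<-1<-2(<-[C-]#[O+])<-[NH:6](CC[P]1(c1ccccc1)c1ccccc1)CC[P]2(c1ccccc1)c1ccccc1`

The organic partner is a six-membered ring ketone with its carbonyl at C3-O4, and the ring carbon bonded to C3 carries an ethyl group and a chlorophenyl ring; this ketone enters as a separate molecule, with C3 and O4 bonded to nothing on the ruthenium complex beside it: `CC[C@@]1(c2ccccc2Cl)CCCC[C:3]1=[O:4].[RuH2:1]<-1<-2(<-[C-]#[O+])<-[NH:6](CC[P]1(c1ccccc1)c1ccccc1)CC[P]2(c1ccccc1)c1ccccc1>>CC[C@@]1(c2ccccc2Cl)CCCC[C@H:3]1[O-:4].[RuH+:1]<-1<-2(<-[C-]#[O+])<-[P](CC[NH:6]2CC[P]1(c1ccccc1)c1ccccc1)(c1ccccc1)c1ccccc1`. As drawn, the step is a hydride transfer from ruthenium to a carbonyl carbon, which gives an ion pair. In the starting complex Ru1 carries carbon monoxide and an amine pincer with two diphenylphosphino arms, and H1 and a second hydride also sit on Ru1, while H6 sits on N6. In the drawing C3-H1 forms while Ru1-H1 breaks. The energies and structures are those of OrbMol v2 (a neural network potential). At the start the two drawn molecules lie together as a single complex.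

The forecaster had the drawing, the kind of step, the method and a note on the starting form, and no number. The forecaster took H1 to be the hydride opposite the other hydride, and it reasoned that this strongly donating partner weakened the Ru1-H1 bond and made H1 ready to leave. It judged that carbon monoxide opposite the amine kept the metal from growing too electron-rich, while the two phosphine arms left it a good hydride donor. It expected N6-H6 to hold the carbonyl from outside the coordination sphere and to give O4 a hydrogen bond as negative charge built there. It considered the ketone a poor partner, with the ethyl and chloroaryl groups beside C3 hindering approach and meeting the phenyl rings on phosphorus, and with little electron-withdrawing activation, and it set the barrier above that of an unhindered ketone. It reasoned that in the gas phase the separated charge and the lost carbon-oxygen double bond cost energy, while the attraction within the tight pair and the hydrogen bond from H6 to O4 repaid much of it, and it expected a modestly uphill step. From that uphill course it judged the saddle point somewhat late, with the new bond to H1 well formed and the old one stretched.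

OrbMol v2 aims to copy ωB97M-V/def2-TZVPD; a small network taught at this level on like steps corrected the electronic energies. Electronic energies contain no zero-point energy, and a hydrogen moves in this step. Barriers count from the starting form, as gas-phase electronic energy. The step passes through a saddle point 13.4 kcal/mol above the start. The start is one located arrangement of the partners, in one conformer, which need not be the lowest. Counted from the start, the final form is 8.7 kcal/mol higher, which leaves a return barrier of 4.7 kcal/mol. The forecast now meets these energies. The guess for the barrier, 14.0 kcal/mol, came out 0.6 kcal/mol too high. On end minus start the forecaster gave 7.0 kcal/mol, which is 1.7 kcal/mol too low.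

The transfer itself is carried by two distances: at the transition state C3-H1 measures 1.62 Å, and at the transition state Ru1-H1 is 1.79 Å. For C3-H1 at the transition state the guess, 1.62 Å, equals what was computed, and the forecast of 1.83 Å for Ru1-H1 in the transition state ended up 0.04 Å too long. On the amine side, at the saddle point N6-H6 reads 1.03 Å, and O4···H6 measures 2.01 Å in the transition structure. At the transition state the angle Ru1-H1-C3 comes to 133°, and at the saddle point the angle N6-H6-O4 comes to 145°. O4-C3 comes to 1.25 Å at the saddle point, and at the transition state Ru1-N6 reads 2.17 Å. No bond lengths are given for the start and the end, as too few were checked. At the end H1 still bridges to Ru1, though no bond is drawn, and H6 stays on N6, and at the end it holds O4 in an ion pair, and its own move was not followed. The other steps of the cycle were left out.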